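Put this step on the board and look at it with me: `COCC[S:9]C.C1C[CH:2]([Br:7])C1>>COCC[S@@+:9](C)[CH:2]1CCC1.[Br-:7]`. What catches the eye of somebody who has only these structures? The forecaster thought of the small ring at once, and it reasoned that the ring would shape the whole climb.

The step drawn here, read from left to right, is a bimolecular alkylation of a sulfide by an alkyl halide to a sulfonium salt. Partner A is `COCC[S:9]C`, which bears S9, and partner B is `[Br:7][CH:2]1CCC1`, which bears C2 and Br7.

Now read the drawing with me. Partner B is a four-membered ring with one bromine on it. That bromine is Br7, and the ring carbon bearing it is C2. Partner A is an open chain, and its sulfur, S9, carries a methyl group and a methoxyethyl group. Two bonds change: S9-C2 forms and C2-Br7 breaks.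

So what did that small ring mean to someone reasoning blind? The forecaster pictured the sulfur arriving at C2 from the side opposite the bromine. The forecaster reasoned that C2 would have to flatten as the sulfur came in. The forecaster thought that the pinched ring angle would resist this flattening more than an open-chain halide would. It also expected the ring carbons next to C2 to stand in the way of the incoming sulfur. And the sulfur itself? The forecaster judged it to be only a moderate nucleophile. The forecaster concluded that ring and sulfur should both add to the barrier.

What about the look of the transition state? The forecaster expected the carbon-bromine bond to be stretched considerably beyond its normal length. It expected the sulfur-carbon bond to be still longer there than in the final sulfonium. The forecaster reasoned that a weak nucleophile should shift the transition state toward the product. It concluded that the transition state would be late.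

Now open the calculation and take the questions one at a time. You need the conventions in hand before any number: the level is ωB97M-V/def2-TZVP//B3LYP-D3(BJ)/ma-def2-SVP (with p functions on hydrogen) in a conductor-like polarizable continuum model of acetonitrile and the energies are given in free energy (low modes after Grimme, 1 M), unless something else is named; a barrier is counted from the complex of the two partners; the geometries were optimised in that medium too. By bond order is meant the Wiberg bond order in the IAO basis, by charge the IAO charge, at B3LYP-D3(BJ)/ma-def2-SVP (with p functions on hydrogen).

How many stages does the path have? The path runs in one stage. Its saddle point carries a single imaginary frequency of 339i cm-1. What moves in that motion? S9-C2 makes up 56% of the stretching of the two forming and breaking bonds in the imaginary mode, and C2-Br7 makes up 44% of the stretching of the two forming and breaking bonds in the imaginary mode.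

Next, the lengths. Start with C2-Br7. The path opens with C2-Br7 measuring 1.99 Å at the reactant end of the path, and the saddle point has C2-Br7 measuring 2.70 Å at the transition state. The forecast of 2.50 Å for C2-Br7 came out 0.20 Å too short.

Now turn to S9-C2. The optimised saddle point has S9-C2 measuring 2.65 Å. The forecast of 2.40 Å for S9-C2 came out 0.25 Å too short. The path closes with S9-C2 measuring 1.83 Å at the product end of the path.

How far have the two bonds come in electronic terms? The saddle point shows a bond order of 0.30 for S9-C2 at the transition state and a bond order of 0.35 for C2-Br7. S9-C2 stands at 31% of its change in bond order, and C2-Br7 stands at 63% of its change in bond order. On average the two forming and breaking bonds stand at 47% of their change in bond order. The blind forecast that the transition state would be late does not hold: this is a central transition state.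

Where has the charge gone? On the bromine, the path opens with a charge of -0.16 e on Br7 at the reactant end of the path, and the saddle point has a charge of -0.72 e on Br7 at the transition state. On the sulfur, you start from a charge of 0.04 e on S9 at the reactant end of the path and arrive at a charge of 0.22 e on S9 at the transition state. Count it by whole partners: partner A has given up 0.25 e of charge at the transition state, and partner B has taken up 0.25 e of charge at the transition state.

Which pair of frontier orbitals should you look at? The gap from the HOMO of partner B to the LUMO of partner A at B3LYP-D3(BJ)/ma-def2-SVP (with p functions on hydrogen), 8.0 eV, is larger than the gap from the HOMO of partner A to the LUMO of partner B at B3LYP-D3(BJ)/ma-def2-SVP (with p functions on hydrogen), 5.8 eV.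

Now the energies. What does it cost to bend each partner into its shape at the saddle point? The electronic distortion energy of partner A at B3LYP-D3(BJ)/ma-def2-SVP (with p functions on hydrogen) in a conductor-like polarizable continuum model of acetonitrile, 0.9 kcal/mol, is smaller than that of partner B, 25.8 kcal/mol. And how does that cost meet the attraction between the partners? The 0.9 kcal/mol of electronic energy to distort partner A, the 25.8 kcal/mol of electronic energy to distort partner B and the electronic interaction energy of -10.8 kcal/mol between them add up to the barrier of 15.9 kcal/mol in electronic energy above the separated molecules at B3LYP-D3(BJ)/ma-def2-SVP (with p functions on hydrogen) in a conductor-like polarizable continuum model of acetonitrile.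

Where does the path end? The calculation arrives at a reaction energy in free energy (low modes after Grimme, 1 M) between the minima at the two ends of the path at ωB97M-V/def2-TZVP//B3LYP-D3(BJ)/ma-def2-SVP (with p functions on hydrogen) in a conductor-like polarizable continuum model of acetonitrile that comes to -6.4 kcal/mol.

And how high is the climb, finally? The calculation comes to a 25.6 kcal/mol barrier in free energy (low modes after Grimme, 1 M) above the complex of the two partners at ωB97M-V/def2-TZVP//B3LYP-D3(BJ)/ma-def2-SVP (with p functions on hydrogen) in a conductor-like polarizable continuum model of acetonitrile. The blind forecast of 27.0 kcal/mol for the barrier in free energy (low modes after Grimme, 1 M) above the complex of the two partners at ωB97M-V/def2-TZVP//B3LYP-D3(BJ)/ma-def2-SVP (with p functions on hydrogen) in a conductor-like polarizable continuum model of acetonitrile came out 1.4 kcal/mol too high, which counts as a hit.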